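`C[C@@H:8]1[CH:4]=[C:1](C(F)(F)F)[CH2:9][C:5]1=[O:7]>>C/[CH:8]=[CH:4]\[C:1](C(F)(F)F)=[CH2:9].[C-:5]#[O+:7]`

`COc1ccc([C:1]2=[CH:4][C@@H:8](C)[C:5](=[O:7])[CH2:9]2)cc1>>COc1ccc([C:1](/[CH:4]=[CH:8]\C)=[CH2:9])cc1.[C-:5]#[O+:7]`

One class holds both reactions shown: taken from left to right as drawn, either one is a cheletropic loss of carbon monoxide from a cyclic ketone to a diene.

One group separates the two starting ketones: the group on C1, which is trifluoromethyl in the trifluoromethyl member and 4-methoxyphenyl in the 4-methoxyphenyl member. Each left-hand side is a single molecule, a five-membered ring of C1, C4, C8, C5 and C9, with a double bond between C4 and C1. C5 is the ketone carbon and carries O7. Its ring neighbours are C8, a stereocentre bearing a methyl group, and the methylene carbon C9. Each right-hand side holds two molecules: an open-chain diene, and carbon monoxide made up of C5 and O7.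

In both members, C8-C5 and C9-C5 break, and the ring is gone. No bond appears between atoms that were apart on the left-hand side. C8-C4 rises to a double bond. C1-C9 rises to a double bond. C4-C1 drops to a single bond. C5-O7, a double bond on the left, is drawn as a triple bond on the right, with formal charges on C5 and O7. C8 is no longer a stereocentre on the right-hand side.

The changed group sits on C1 on both sides, an atom whose bonds change. On the left-hand side, C1 stands two bonds from C5. In the diene chain of C8, C4, C1 and C9, it is an inner carbon, next to the methylene end C9.

Right-hand side less left-hand side, taken between the separate, relaxed molecules of the two sides: that is either member's reaction energy; the four reaction energies are electronic energies, computed at B3LYP-D3(BJ)/def2-SVP; which member has the lower, that is the more negative, reaction energy is said only for differences above 1.0 kcal/mol; in the solvent model no structure is relaxed again: reactants and products stand as optimised in the gas phase. The reaction energies in the gas phase are 31.3 kcal/mol (the trifluoromethyl member) and 33.0 kcal/mol (the 4-methoxyphenyl member): a difference of 1.7 kcal/mol, and the trifluoromethyl member lies lower. The trifluoromethyl member's reaction energy in a conductor-like polarizable continuum model of acetonitrile amounts to 33.5 kcal/mol, the 4-methoxyphenyl member's to 35.6 kcal/mol; the trifluoromethyl member's reaction energy is the lower of the two, by 2.1 kcal/mol. Run the 4-methoxyphenyl member's reaction forwards and the trifluoromethyl member's backwards, on paper: the energy of that exchange is the 4-methoxyphenyl member's reaction energy less the trifluoromethyl member's. As the medium changes, the trifluoromethyl member's reaction energy shifts by +2.2 kcal/mol, the 4-methoxyphenyl member's by +2.6 kcal/mol; the difference reads +1.7 kcal/mol in the gas phase and +2.1 kcal/mol in the conductor-like model of acetonitrile and so changes by 0.4 kcal/mol. For this class the count runs over 320 pairs, which draw on 264 reactions: the median shift of a reaction energy is 2.3 kcal/mol in size, the median change of a difference 0.4 kcal/mol; eight in ten differences change by 0.9 kcal/mol or less; a lower member can be named in the gas phase in 192 pairs: in the conductor-like model of acetonitrile the same member is lower in 175, the other in none, and the call is too close in 17; this pair is part of that count. Looking ahead to the next pair of this class, the difference in the gas phase is kept as the estimate in the conductor-like model of acetonitrile, with 0.9 kcal/mol either way covering eight cases out of ten; the ranking is kept in 175 of 192 ranked pairs; one reaction energy alone shifts by 2.3 kcal/mol in the median, at least double the 0.4 kcal/mol of a difference; whether the continuum model is right in itself, these counts do not say. Held against that rule, this pair's difference changes by 0.4 kcal/mol, within the rule's 0.9 kcal/mol; in the gas phase as in the conductor-like model of acetonitrile, the lower reaction energy belongs to the trifluoromethyl member.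

How often such an estimate holds was counted on some computed cases of the class; for further cases it may hold less often.

The gas-phase reaction energies are better taken from ωB97M-V/def2-TZVP, which on the same geometries gives +26.4 kcal/mol for the trifluoromethyl member and +27.7 kcal/mol for the 4-methoxyphenyl member.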